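A forecaster of this step saw only the structures, the bonds that change, the level, the medium and the question asked; it saw no number of the calculation. The step as drawn runs `C[C@H:5]1[C:6](C2OCCO2)=[CH:9][CH2:2][S:7]1(=O)=O>>C/[CH:5]=[C:6](/C1OCCO1)[CH:9]=[CH2:2].O=[S:7]=O`. As drawn, from left to right, this step is a cheletropic loss of sulfur dioxide from a 3-sulfolene to a diene. The reactant is a five-membered ring of four carbons and one sulfur, and the sulfur carries two oxygens. Along the ring the atoms run S7, C5, C6, C9, C2 and back to S7. The methyl group stands on C5, the dioxolane ring stands on C6, and C2 is a methylene end. C5-S7 and C2-S7 break, and the sulfur leaves with its two oxygens as sulfur dioxide. What remains is a chain of four carbons: C5-C6 and C9-C2 rise to double bonds, while C6-C9 drops to a single bond.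

The forecaster reasoned that this loss of sulfur dioxide would need real heating. It reasoned that the methyl group on C5 would let that carbon carry partial radical or cationic character as its bond loosens. The dioxolanyl group on C6 should add mild stabilisation of the developing diene. With these two effects the barrier should sit a bit below that of the unsubstituted parent. The forecaster judged the bond from the methyl-bearing C5 to be the weaker of the two. That bond should be the longer one at the saddle, and the bond from the methylene carbon C2 should stretch less. The forecaster argued that the diene would have to be close to planar by then for the conjugation to pay. The forecaster pictured the carbon framework as already flattening. The forecaster concluded that the transition state would be central between reactant and product.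

For the energies, barriers are counted from the minimum at the reactant end of the path; unless something else is named they are given in electronic energy, in the gas phase, at ωB97M-V/def2-TZVP//B3LYP-D3(BJ)/def2-SVP. The path has a single stage. The climb to the saddle comes out in the calculation as a barrier of 36.6 kcal/mol in electronic energy above the minimum at the reactant end of the path at ωB97M-V/def2-TZVP//B3LYP-D3(BJ)/def2-SVP in the gas phase. The blind forecast of 33.0 kcal/mol for the barrier in electronic energy above the minimum at the reactant end of the path at ωB97M-V/def2-TZVP//B3LYP-D3(BJ)/def2-SVP in the gas phase was 3.6 kcal/mol too low. The step as a whole comes with a reaction energy of 13.7 kcal/mol in electronic energy between the minima at the two ends of the path at ωB97M-V/def2-TZVP//B3LYP-D3(BJ)/def2-SVP in the gas phase.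

Now the geometry of the two carbon-sulfur bonds. The reactant has a C5-S7 distance of 1.85 Å at the reactant end of the path and a C2-S7 distance of 1.84 Å. The optimised saddle has a C5-S7 distance of 2.26 Å at the transition state. The forecast of 2.45 Å for C5-S7 was 0.19 Å too long. For the other carbon-sulfur bond, the same structure has a C2-S7 distance of 2.43 Å. The forecast of 2.30 Å for C2-S7 was 0.13 Å too short, which counts as a hit. C2-S7 at the transition state, 2.43 Å, is longer than C5-S7, 2.26 Å. The forecast that C5-S7 would be the longer bond at the saddle does not hold.

The electronic side of the saddle comes next, and by bond order is meant the Wiberg bond order in the IAO basis, by charge the IAO charge, at B3LYP-D3(BJ)/def2-SVP. The two carbon-sulfur bonds retain a bond order of 0.37 for C5-S7 at the transition state and a bond order of 0.30 for C2-S7. The bond order of C2-S7 at the transition state, 0.30, is smaller than that of C5-S7, 0.37. Along the carbon chain the computed structure has a bond order of 1.30 for C5-C6 at the transition state, a bond order of 1.42 for C9-C2 and a bond order of 1.47 for C6-C9. The sulfur atom carries 1.90 e on S7 at the reactant end of the path and then 1.49 e on S7 at the transition state. C5-S7 stands at 51% of its change in bond order, and C2-S7 stands at 60% of its change in bond order. On average the two breaking bonds stand at 56% of their change in bond order. Concerning the place of the saddle between the two ends of the path, the blind forecast that the transition state would be central holds: the transition state is central.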